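A: Here is the step: `C/[C:9]([N:3]=[N+:5]=[N-:1])=[N:7]\c1cccnc1>>C[c:9]1[n:3][n:5][n:1][n:7]1-c1cccnc1`. One bond has to be made, N7-N1, and no bond has to be broken outright.

B: One new bond and nothing cut? Then where does the rest of the change go?

A: Read the chain. N7, C9, N3, N5 and N1 run in a line: N7 is double-bonded to C9, C9 is single-bonded to N3, and the azide group N3, N5, N1 is drawn with two double bonds.

B: So the two ends of that chain are the atoms that meet, and a ring closes. What charges are drawn on it?

A: N5 carries a formal plus and N1 a formal minus, while N7 and C9 carry none. The product is drawn with no formal charges at all, and with a five-membered ring of four nitrogens and one carbon.

B: Can N7 reach the azide group, given what else it carries?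

A: The N7-C9 double bond is drawn with the methyl group and the pyridine ring cis. So the azide group stands across from the pyridine ring, on the side of N7 that bears no substituent.

B: And the bonds between the two ends?

A: C9-N3 gains double-bond character, and N7-C9 and N5-N1 give up double-bond character. That is the whole list of bond changes in this step.

B: How high is the barrier to this closure?

A: Energies are electronic, at B3LYP-D3(BJ)/def2-SVP; the barrier is counted from the minimum at the reactant end of the path; each number in a solvent rests on single points at the gas-phase geometries and is set against the gas phase; 0.5 kcal/mol or less counts as about the same. The calculation finds a barrier of 14.5 kcal/mol in the gas phase.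

B: The pyridine ring stays on N7 and the methyl group stays on C9 in both structures.

A: The conductor-like model lowers the barrier by 0.4 kcal/mol in acetonitrile and lowers it by 0.2 kcal/mol in toluene: both count as about the same as in the gas phase.

B: SMD lowers the barrier by 1.2 kcal/mol in acetonitrile and lowers it by 0.9 kcal/mol in toluene.

A: Between the conductor-like model and SMD the barrier differs most for acetonitrile: by 0.8 kcal/mol, SMD's being the lower.

B: By charge is meant the IAO charge.

A: The labelled atoms are the azide nitrogens N3, N5 and N1, the imine nitrogen N7 and the imine carbon C9; at them N7-N1 forms, C9-N3 gains double-bond character, and N7-C9 and N5-N1 give up double-bond character.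

B: The labelled atoms bear 0.25 e less charge, whatever its sign, at the transition state than at the reactant end of the path.

A: Of every 100 steps computed alike whose labelled atoms bear over 0.10 e less charge, signs aside, at the transition state, acetonitrile in the conductor-like model lowers the barrier in 31, leaves it about the same in 36 and raises it in 33: this step is one of the 36 with about the same barrier; in SMD acetonitrile lowers this step's barrier.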